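`C[Si](C)(C)Oc1cccc[n:9]1.[CH2:6]1[O:5][O:8]1`

The bonds to account for are N9-O5, which forms, and O5-O8 and O5-C6, which break, in the reaction as drawn: `C[Si](C)(C)Oc1cccc[n:9]1.[CH2:6]1[O:5][O:8]1>>C[Si](C)(C)Oc1cccc[n+:9]1[O-:5].[CH2:6]=[O:8]`. As drawn, from left to right, this step is an oxidation of a pyridine at nitrogen to its N-oxide by a dioxirane. Nothing beyond the drawing counts yet. Read it closely.

The pyridine `C[Si](C)(C)Oc1cccc[n:9]1` is a ring of six members with one nitrogen. N9 is that nitrogen, and it carries no substituent on the left side of the arrow. The ring carbon next to N9 bears an oxygen, and that oxygen is bonded to a silicon with three methyl groups. The dioxirane `[CH2:6]1[O:5][O:8]1` is a ring of three members: one carbon and two oxygens. Here C6 is the carbon, and O5 and O8 are the oxygens, each bonded to C6 and to the other. On the right, O5 stands on N9 in `C[Si](C)(C)Oc1cccc[n+:9]1[O-:5]`, with a formal positive charge on N9 and a formal negative charge on O5. O8 stays on C6 in `[CH2:6]=[O:8]`, and O8-C6 rises to a double bond. So O5 is the atom that passes from the ring to N9.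

Before any number is accepted, its terms must be on the table. Here energies are given in electronic energy at B3LYP-D3(BJ)/def2-SVP in the gas phase and a barrier is counted from the complex of the two partners, unless something else is named. For the bonds, the bond orders are of Wiberg's kind, in the IAO basis. The path has a single stage.

With N9, O5, O8 and C6 all in play, where does the transition state lie? 37% of the stretch of the path in which the bonds change lies before the transition state. Take O5 and its three bonds, N9-O5, O5-O8 and O5-C6: the point at 37% of the stretch of the path in which the bonds change has an electronic energy at B3LYP-D3(BJ)/def2-SVP in the gas phase of 10.2 kcal/mol above the complex of the two partners, with 1.85 Å for N9-O5 (bond order 0.45), 1.89 Å for O5-O8 (0.49), 1.43 Å for O5-C6 (0.87). How far have those three bonds moved at the transition state, on the scale of early and late? At the transition state the three forming and breaking bonds stand, on average, at 32% of their change in bond order; under 40% counts as early and over 60% as late, so it is early; the per cent of the stretch measures something else, the place on the way.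

How high is the climb to that transition state? It comes out as a barrier of 10.2 kcal/mol above the complex of the two partners, in electronic energy at B3LYP-D3(BJ)/def2-SVP in the gas phase. Beside it stands a barrier of 21.9 kcal/mol above the complex of the two partners, in electronic energy at ωB97M-V/def2-TZVP//B3LYP-D3(BJ)/def2-SVP in the gas phase.

The two bonds that must break at O5 are the next thing to test. Do O5-O8 and O5-C6 give way together, or one after the other? Along the path O5-C6 lags behind O5-O8. Where on the stretch does each one stand? O5-O8 reaches half of its change at 37% of the stretch of the path in which the bonds change, and O5-C6 reaches half of its change at 65% of that stretch. And at the transition state itself? At the transition state, O5-C6 is less advanced than O5-O8.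

What is left of O5-O8 and O5-C6 near the close of the stretch, and how does N9-O5 stand there? The point at 96% of the stretch of the path in which the bonds change has an electronic energy at B3LYP-D3(BJ)/def2-SVP in the gas phase of 28.6 kcal/mol below the complex of the two partners, with 1.29 Å for N9-O5 (bond order 1.17), 2.58 Å for O5-O8 (0.06), 2.11 Å for O5-C6 (0.16). The path goes on beyond the point at 96% of that stretch: the energy there is still 5.4 kcal/mol above the minimum at the product end of the path. The calculation gives a reaction energy of -34.0 kcal/mol between the minima at the two ends of the path, in electronic energy at B3LYP-D3(BJ)/def2-SVP in the gas phase.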